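`COC(=O)[C:2]1=[C:1](OC)[N:9](C)[C:8](=[O:7])[C:4]1=[O:10]>>COC(=O)[C:2](/[C:1](OC)=[N:9]/C)=[C:4]=[O:10].[C-:8]#[O+:7]`

`COC(=O)[C:2]1=[C:1](C(F)(F)F)[N:9](C)[C:8](=[O:7])[C:4]1=O>>COC(=O)[C:2](/[C:1](C(F)(F)F)=[N:9]/C)=[C:4]=O.[C-:8]#[O+:7]`

As drawn, from left to right, either reaction is a loss of carbon monoxide from a pyrrole-2,3-dione to an imidoylketene.

The same five-membered ring starts both the methoxy member and the trifluoromethyl member: one nitrogen and four carbons, with a methyl group on the nitrogen, an ester group on a carbon of the ring double bond, and two carbonyl groups side by side. Walk round the ring from N9. It is bonded to C8, the carbonyl carbon that carries O7. C8 is bonded to C4, another carbonyl carbon. C4 is bonded to C2, which bears the ester group. C2 is double-bonded to C1, and C1 is bonded back to N9.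

Two bonds break in each reaction, N9-C8 and C8-C4, and none forms. The ring opens and C8 leaves with O7 as carbon monoxide, one of the two products; C8-O7 rises to a triple bond. In the other product, N9-C1 rises to a double bond, C4-C2 rises to a double bond, and C2-C1 drops to a single bond. That product is an open chain: N9 keeps its methyl group as an imine nitrogen, and C2 carries the ester group and the ketene unit built on C4.

The one group that changes sits on C1: a methoxy group in the methoxy member, a trifluoromethyl group in the trifluoromethyl member. C1 is an end of neither breaking bond. It stands next to N9, and its own bonds to N9 and C2 change as drawn.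

The numbers compared are electronic energies in the gas phase; the geometries come from B3LYP-D3(BJ)/def2-SVP for both levels; a gap is called only where it is larger than 1.0 kcal/mol; a barrier means, for both members, the height above the reactant at its lowest located minimum. At B3LYP-D3(BJ)/def2-SVP the calculation gives 46.6 kcal/mol for the methoxy member and 43.3 kcal/mol for the trifluoromethyl member: the two lie 3.3 kcal/mol apart, and the trifluoromethyl member has the lower barrier. The methoxy member's barrier stands at 41.4 kcal/mol and the trifluoromethyl member's at 38.6 kcal/mol at B3LYP-D3(BJ)/def2-TZVP; the gap is 2.8 kcal/mol, and the lower barrier is the trifluoromethyl member's. With the change of level the methoxy member's barrier moves by -5.2 kcal/mol and the trifluoromethyl member's by -4.7 kcal/mol; the gap between the two, counted as the trifluoromethyl member's barrier less the methoxy member's, changes from -3.3 kcal/mol to -2.8 kcal/mol, by 0.5 kcal/mol. Across 218 counted pairs of 155 reactions in this class, a gap moves by 0.3 kcal/mol in the median where a barrier moves by 5.1 kcal/mol (sizes alone), and by 0.5 kcal/mol or less in eight pairs of ten; 152 of the pairs have a gap that is called at B3LYP-D3(BJ)/def2-SVP: at B3LYP-D3(BJ)/def2-TZVP the order is kept in 139 of these, turned round in none and too close to call in 13; the count takes in this pair too. For a further pair of this class, the estimate of the gap at B3LYP-D3(BJ)/def2-TZVP is the gap at B3LYP-D3(BJ)/def2-SVP, to within 0.5 kcal/mol in eight cases of ten; a single barrier is another matter: its median move, 5.1 kcal/mol, is at least twice the gap's, 0.3 kcal/mol; these numbers are on the change of level alone, not on how true either level is. For this pair the gap's move is 0.5 kcal/mol: within the 0.5 kcal/mol that covers eight cases of ten; the trifluoromethyl member has the lower barrier at B3LYP-D3(BJ)/def2-SVP and at B3LYP-D3(BJ)/def2-TZVP alike: the order holds.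

How often such an estimate holds was counted on some computed cases of the class; for further cases it may hold less often.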